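The forecaster could see the structures of the reaction, the bonds that change, the level and the medium, and it could see no number of the calculation. The reaction as drawn is `COC(=O)[c:7]1[n:9][n:6][cH:10][n:5][n:2]1.CC(C)(C)[C:1]#[CH:4]>>COC(=O)[C@:7]12[N:9]=[N:6][C@H:10]([N:5]=[N:2]1)[C:1](C(C)(C)C)=[CH:4]2`. The step drawn here, read from left to right, is a Diels-Alder reaction of an azine with an alkyne. Partner A is `COC(=O)[c:7]1[n:9][n:6][cH:10][n:5][n:2]1`, which bears N2, N5, N6, C7, N9 and C10, and partner B is `[CH:4]#[C:1]C(C)(C)C`, which bears C1 and C4.

The six-membered ring of partner A holds four nitrogens and two carbons. C7 carries the ester group and C10 carries a hydrogen, while the alkyne has the tert-butyl group on C1 and a hydrogen on C4. Two bonds form, C7-C4 and C10-C1. The drawn product is a bicycle in which C7 and C10 are linked by three two-atom bridges: N9 and N6, N2 and N5, and C4 and C1, each joined by a double bond.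

From the structures alone, the ring with its four nitrogens and its ester group should accept electrons from the alkyne. The forecaster reasoned that the tert-butyl group would polarize the alkyne and make the terminal carbon C4 the more nucleophilic end. The forecaster mistook C7 for the more electrophilic end of the ring, a role that the ester on C7 gives to the far carbon, C10. The tert-butyl group was thought to weigh against the C10-C1 side as well. The forecaster concluded that C7-C4 should be moderately short at the transition state, and that C10-C1 should be noticeably longer. The forecaster reasoned that a strongly downhill reaction should pass through an early transition state with both forming bonds still long. The forecaster judged the ester-bearing ring a good acceptor and the alkyne an unremarkable donor, and it expected the tert-butyl group to add some cost to the barrier.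

The account of the calculation starts with the shape of the path. The path runs in one stage, across a saddle point with a single imaginary frequency of 401i cm-1. The optimised structure at that point has C7-C4 measuring 2.15 Å at the transition state. The forecast of 2.15 Å for C7-C4 is exactly the calculated value and counts as a hit. At the other end of the alkyne stands C10-C1 measuring 2.28 Å. The forecast of 2.45 Å for C10-C1 is 0.17 Å longer than the calculated value. For comparison, the path ends with C7-C4 measuring 1.48 Å at the product end of the path and C10-C1 measuring 1.50 Å. C7-C4 makes up 53% of the stretching of the two forming bonds in the imaginary mode, and C10-C1 makes up 47% of the stretching of the two forming bonds in the imaginary mode.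

How far the bonding has come is the next question. The bond orders are of Wiberg's kind, in the IAO basis and the charges are IAO charges, at B3LYP-D3(BJ)/def2-SVP. The saddle point carries C7-C4 with a bond order of 0.33 at the transition state and C10-C1 with a bond order of 0.27. C7-C4 has made 31% of its change in bond order, and C10-C1 has made 27% of its change in bond order. On average the two forming bonds stand at 29% of their change in bond order, with a synchronicity of 0.92 at the transition state. The blind forecast that the transition state would be early holds: this is an early transition state.

The remaining bonds of the reacting atoms complete the structure. Around C7 the ring has C7-N2 with a bond order of 1.24 at the transition state and C7-N9 with a bond order of 1.24. Around C10 it has N5-C10 with a bond order of 1.28 and N6-C10 with a bond order of 1.28. The nitrogen pairs show N2-N5 with a bond order of 1.58 and N9-N6 with a bond order of 1.58. Between the alkyne carbons stands C4-C1 with a bond order of 2.50.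

The frontier orbitals of the separate partners come next, with the HOMO of partner B at -7.3 eV at B3LYP-D3(BJ)/def2-SVP and the LUMO of partner A at -3.3 eV at B3LYP-D3(BJ)/def2-SVP. The gap from the HOMO of partner A to the LUMO of partner B at B3LYP-D3(BJ)/def2-SVP, 8.2 eV, is larger than the gap from the HOMO of partner B to the LUMO of partner A at B3LYP-D3(BJ)/def2-SVP, 3.9 eV. Partner B has given up 0.14 e of charge at the transition state, and partner A has taken up 0.14 e of charge at the transition state.

What remains is the energy of the step. What follows is electronic energy at ωB97M-V/def2-TZVP on geometries from B3LYP-D3(BJ)/def2-SVP in the gas phase, with each barrier counted from the separated molecules, wherever nothing else is named. Between the two sides of the reaction the calculation places a reaction energy of -45.3 kcal/mol in electronic energy between the separate, relaxed molecules of the two sides at ωB97M-V/def2-TZVP//B3LYP-D3(BJ)/def2-SVP in the gas phase. The climb to the saddle point comes out as a 14.1 kcal/mol barrier in electronic energy above the separated molecules at ωB97M-V/def2-TZVP//B3LYP-D3(BJ)/def2-SVP in the gas phase. The blind forecast of 17.0 kcal/mol for the barrier in electronic energy above the separated molecules at ωB97M-V/def2-TZVP//B3LYP-D3(BJ)/def2-SVP in the gas phase lies 2.9 kcal/mol over the calculated value.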